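`O=[N+]([O-])c1cccc([C@H:9]2[CH:7]=[CH:4][CH2:6][S@@:3](=O)[O:1]2)c1>>O=[N+]([O-])c1cccc(/[CH:9]=[CH:7]\[CH:4]=[CH2:6])c1.O=[S:3]=[O:1]`

`COc1cccc([C@@H:9]2[CH:7]=[CH:4][CH2:6][S@:3](=O)[O:1]2)c1>>COc1cccc(/[CH:9]=[CH:7]\[CH:4]=[CH2:6])c1.O=[S:3]=[O:1]`

Read from left to right, both reactions drawn here are of one class: each is a retro-hetero-Diels-Alder loss of sulfur dioxide from a sultine to a diene.

One group separates the two structures: the substituent on C9 is a 3-nitrophenyl group in the 3-nitrophenyl member and a 3-methoxyphenyl group in the 3-methoxyphenyl member. Within that group, the nitro or methoxy substituent stands meta to the phenyl carbon attached to C9. Each reactant is a ring of six atoms: C9, C7, C4, C6, S3 and O1. C9 carries a hydrogen atom and the substituted phenyl group, C4 and C7 are joined by the ring's double bond, and C6 is a methylene carbon between C4 and S3. S3 bears a further oxygen atom outside the ring.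

In both members, C6-S3 breaks and C9-O1 breaks, and no bond forms between atoms that were apart. C4-C7 drops to a single bond, while C6-C4 and C7-C9 each rise to a double bond. O1-S3 rises to a double bond as well. The changed group sits on an atom that loses a bond, C9.

The products are sulfur dioxide, built from S3, O1 and the oxygen atom outside the ring, and a diene running from the methylene end at C6 through C4 and C7 to C9. In the diene as drawn, the substituted phenyl group and C4 stand cis across C7-C9.

At 1.0 kcal/mol or less a gap counts as too close to call; no structure is optimised anew in the solvent model: the geometries are the gas-phase ones; the two barriers have the same kind of zero: the reactant at its lowest located minimum; all barriers here are electronic energies from one level, B3LYP-D3(BJ)/def2-SVP. In the gas phase, the 3-nitrophenyl member has a barrier of 20.3 kcal/mol and the 3-methoxyphenyl member one of 18.7 kcal/mol, a gap of 1.6 kcal/mol with the 3-methoxyphenyl member as the lower. The 3-nitrophenyl member comes to a barrier of 20.9 kcal/mol in a conductor-like polarizable continuum model of toluene, the 3-methoxyphenyl member to one of 19.7 kcal/mol: the 3-methoxyphenyl member has the lower barrier, by 1.2 kcal/mol. The 3-nitrophenyl member's barrier moves by +0.6 kcal/mol from the gas phase to the conductor-like model of toluene, the 3-methoxyphenyl member's by +1.0 kcal/mol: the gap (the 3-methoxyphenyl member's barrier less the 3-nitrophenyl member's) goes from -1.6 kcal/mol to -1.2 kcal/mol and so moves by 0.4 kcal/mol. With 240 pairs of 221 reactions of this class counted, 0.3 kcal/mol is the median size of a barrier's move and 0.2 kcal/mol that of a gap's; eight of ten gaps move by 0.4 kcal/mol or less; 117 of the pairs have a gap that is called in the gas phase: in the conductor-like model of toluene the order is kept in 112 of these, turned round in none and too close to call in 5; this pair is one of those counted. Turning to a further pair of the class, the gap in the gas phase stands for the gap in the conductor-like model of toluene, give or take 0.4 kcal/mol in eight cases of ten; against a gap's 0.2 kcal/mol, a barrier's own median move is 0.3 kcal/mol: more, but not twice as much; the 0.4 kcal/mol comes from the spread of the gaps' moves and says nothing of the error of the continuum model. With 0.4 kcal/mol, the move of this pair's gap lies within the allowance of 0.4 kcal/mol; and the order stands: the lower barrier is the 3-methoxyphenyl member's in the gas phase and in the conductor-like model of toluene.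

How often such an estimate holds was counted on some computed cases of the class; for further cases it may hold less often.

The members are compared by their exo transition states, and the endo ones are left out.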